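Which bonds change in the step `O[CH3:1].C[CH2:6][CH:7]=O>>C[CH3:6].O=[CH:7][CH2:1]O`, and what does its barrier come to? The reactant `O[CH3:1]` is methanol: C1 carries the hydroxyl group and three hydrogens, H1 among them. The reactant `C[CH2:6][CH:7]=O` is propanal: C7 is the aldehyde carbon, with its doubly bonded oxygen and one hydrogen, and C6 beside it is a methylene carbon carrying a methyl group. In this step a carbon-carbon bond forms, a carbon-hydrogen bond forms, a carbon-carbon bond breaks and a carbon-hydrogen bond breaks; the steps of its class, steps that start from two molecules, taken from a public data set and computed anew, all share this pattern of bonds between the same elements. Of a structure only the changing bonds, and which of them have an atom in common, decide on membership; 10 non-hydrogen atoms is the largest member's size. As drawn, C1 and C7 lie in separate molecules, as do H1 and C6. The C1-H1 bond breaks and the C6-H1 bond forms, and H1 changes its partner from C1 to C6. The C6-C7 bond breaks and the C7-C1 bond forms, and C7 changes its partner from C6 to C1. Each of C1, H1, C6 and C7 stands in exactly two of these four bonds, and at the saddle point these reacting atoms form a ring of four atoms. The products are ethane `C[CH3:6]`, in which C6 now bears the former H1 beside its methyl group, and glycolaldehyde `O=[CH:7][CH2:1]O`, in which the aldehyde carbon C7 now bears C1 with its hydroxyl group. Both barriers count from the separated molecules, at B3LYP-D3(BJ)/def2-SVP in the gas phase, with geometries and harmonic frequencies of that level; in this class two molecules meet at the saddle point. Vibrations keep half a quantum each even at absolute zero: the zero-point energy; its change on the way to the saddle point goes into the barrier. This step's barrier is 73.7 kcal/mol in electronic energy and 73.1 kcal/mol with zero-point energy: a correction of -0.6 kcal/mol. 85 steps of the class are counted: their median correction is -1.5 kcal/mol, and four of five run from -2.5 kcal/mol to -0.6 kcal/mol; this step's correction lies at the upper end of that range. On a further step of the class take 1.5 kcal/mol off the electronic barrier and keep a margin of 1.0 kcal/mol: that held in at least four of five counted steps. For this step the median correction gives 72.2 kcal/mol, the computed barrier 73.1 kcal/mol: a gap of 0.9 kcal/mol, inside the margin.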